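What sits on the reacting atoms as drawn? In `C[C:3](=[O:9])[C:4](c1cccnc1)=[C:2]=[O:5]` a methyl group and the oxygen O9 stand on C3, a pyridine ring stands on C4, and the oxygen O5 stands on C2. In `C[C:7]#[CH:8]` a methyl group stands on C7 and a hydrogen on C8. The whole step is drawn as `C[C:3](=[O:9])[C:4](c1cccnc1)=[C:2]=[O:5].C[C:7]#[CH:8]>>C[c:3]1[o:9][cH:8][c:7](C)[c:2](=[O:5])[c:4]1-c1cccnc1`. The step drawn here, read from left to right, is a [4+2] cycloaddition of an alpha-oxoketene with an alkyne to a 4H-pyran-4-one. Two bonds form: O9-C8 and C2-C7. The product carries a six-membered ring, and the ketene oxygen stays outside it as a carbonyl.

What should such a step cost? The forecaster reasoned that the methyl group on the alkyne would aid attack on C2. It reasoned that the pyridine ring would help the carbon-carbon bond formation. The forecaster judged that alkynes were poorer cycloaddition partners than alkenes. The forecaster reasoned that bonding C7 to C2 ran against the direction a developing positive charge would prefer. And what should the step release? The forecaster reasoned that an alkyne pi bond and the ketene pi bond were traded for two new bonds. It expected the conjugated pyranone ring to add stabilization and the reactive ketene to be consumed.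

Any barrier needs a stated convention, and here barriers are counted from the separated molecules; unless something else is named they are given in electronic energy, in the gas phase, at ωB97M-V/def2-TZVP//B3LYP-D3(BJ)/def2-SVP. How high, then, is the saddle point? The calculation gives a barrier of 25.1 kcal/mol in electronic energy above the separated molecules at ωB97M-V/def2-TZVP//B3LYP-D3(BJ)/def2-SVP in the gas phase. On that height, the blind forecast of 27.0 kcal/mol for the barrier in electronic energy above the separated molecules at ωB97M-V/def2-TZVP//B3LYP-D3(BJ)/def2-SVP in the gas phase lies 1.9 kcal/mol over the calculated value and counts as a hit.

A sceptic next asks what the vibrations do to this figure. Next in line stands a barrier of 26.3 kcal/mol in electronic energy with zero-point energy above the separated molecules at ωB97M-V/def2-TZVP//B3LYP-D3(BJ)/def2-SVP in the gas phase. The enthalpy brings a barrier of 25.7 kcal/mol in enthalpy above the separated molecules at ωB97M-V/def2-TZVP//B3LYP-D3(BJ)/def2-SVP in the gas phase. What of the free energy? The harmonic treatment comes with a barrier of 37.8 kcal/mol in free energy (harmonic, 1 atm) above the separated molecules at ωB97M-V/def2-TZVP//B3LYP-D3(BJ)/def2-SVP in the gas phase. Treating the low modes after Grimme yields a barrier of 38.2 kcal/mol in free energy (low modes after Grimme, 1 atm) above the separated molecules at ωB97M-V/def2-TZVP//B3LYP-D3(BJ)/def2-SVP in the gas phase. One more choice remains open, the standard state. The standard state of a free energy for dissolved molecules fixes their concentration at a set value. With that standard state the calculation reaches a barrier of 36.3 kcal/mol in free energy (low modes after Grimme, 1 M) above the separated molecules at ωB97M-V/def2-TZVP//B3LYP-D3(BJ)/def2-SVP in the gas phase.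

From where is all this counted? Until now the count began at the separated molecules. A second zero exists at the reactant end of the path, and from it comes a barrier of 28.9 kcal/mol in electronic energy above the complex of the two partners at ωB97M-V/def2-TZVP//B3LYP-D3(BJ)/def2-SVP in the gas phase. The same zero brings a barrier of 31.8 kcal/mol in free energy (low modes after Grimme, 1 M) above the complex of the two partners at ωB97M-V/def2-TZVP//B3LYP-D3(BJ)/def2-SVP in the gas phase. How far apart do the two zeros lie? Counted from the complex of the two partners the barrier in electronic energy at B3LYP-D3(BJ)/def2-SVP in the gas phase is 4.0 kcal/mol higher than counted from the separated molecules. One caution: in a basis of this size each partner borrows the other's basis functions once the two are close, which lowers the complex and the transition state by a few kcal/mol against the separated molecules (basis-set superposition).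

Where does the step lead? The path closes on a reaction energy in electronic energy between the minima at the two ends of the path at ωB97M-V/def2-TZVP//B3LYP-D3(BJ)/def2-SVP in the gas phase that comes to -54.6 kcal/mol. The same minima show a reaction energy in electronic energy between the minima at the two ends of the path at B3LYP-D3(BJ)/def2-SVP in the gas phase that comes to -60.4 kcal/mol. The step also has a reaction energy in electronic energy between the separate, relaxed molecules of the two sides at ωB97M-V/def2-TZVP//B3LYP-D3(BJ)/def2-SVP in the gas phase that comes to -58.4 kcal/mol. The blind forecast of -58.0 kcal/mol for the reaction energy in electronic energy between the separate, relaxed molecules of the two sides at ωB97M-V/def2-TZVP//B3LYP-D3(BJ)/def2-SVP in the gas phase lies 0.4 kcal/mol over the calculated value and counts as a hit.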